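Let's begin with the reactant, `O=Cc1ccc(-[c:5]2[n:6][s:2][c:3](=O)[o:4]2)cc1`. What do you see in it? You see a five-membered ring made of two carbons, a nitrogen, a sulfur and an oxygen, joined to a benzene ring that bears an aldehyde group para to the link. Now put the labels on. C3 carries the carbonyl oxygen outside the ring and has S2 and O4 as its ring neighbours. C5 carries the benzene ring and has O4 and N6 as its ring neighbours. N6 and S2 are bonded to each other. The aldehyde carbon is bonded to none of these atoms.

Here is the reaction as drawn: `O=Cc1ccc(-[c:5]2[n:6][s:2][c:3](=O)[o:4]2)cc1>>O=Cc1ccc([C:5]#[N+:6][S-:2])cc1.O=[C:3]=[O:4]`. What happens to the ring? Two bonds break, C5-O4 and S2-C3, and the ring is gone. No new bond forms between atoms that were apart. What leaves? Carbon dioxide leaves, `O=[C:3]=[O:4]`, made up of C3, O4 and the carbonyl oxygen. What stays? You are left with `O=Cc1ccc([C:5]#[N+:6][S-:2])cc1`, in which the benzene ring and the aldehyde group stand as in the reactant, and C5, N6 and S2 are linked in a chain. C5-N6 is drawn there as a triple bond, with a formal plus charge on N6 and a formal minus charge on S2. In carbon dioxide, C3-O4 is drawn as a double bond. The fragment with the benzene ring is a nitrile sulfide. So one ring goes in and two molecules come out. How high is the pass between them?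

Energies are electronic, at B3LYP-D3(BJ)/def2-SVP; the barrier is counted from the minimum at the reactant end of the path; each number in a solvent rests on single points at the gas-phase geometries and is set against the gas phase; 0.5 kcal/mol or less counts as about the same. For this fragmentation the calculation finds a barrier of 34.4 kcal/mol in the gas phase. In the conductor-like model acetonitrile lowers the barrier by 0.8 kcal/mol and toluene lowers it by 0.4 kcal/mol: the second counts as about the same as in the gas phase. In SMD acetonitrile lowers the barrier by 1.3 kcal/mol and toluene lowers it by 0.8 kcal/mol. For each solvent the two continuum models, the conductor-like one and SMD, give barriers within 0.5 kcal/mol of each other. Charges are IAO charges. The labelled atoms are the ring atoms of the reactant as drawn, C5, N6, S2, C3 and O4; C5-O4 and S2-C3 break at them, and C5-N6 and C3-O4 change their bond order. At the transition state the labelled atoms bear 0.20 e less charge, signs aside, than at the reactant end of the path. In every 100 steps computed alike whose labelled atoms bear over 0.10 e less charge, signs aside, at the transition state, acetonitrile in the conductor-like model lowers the barrier in 31, raises it in 33 and leaves it about the same in 36: this step belongs to the 31 with the lower barrier; in SMD acetonitrile lowers this step's barrier. With the geometries unchanged, a better level, ωB97M-V/def2-TZVP, gives this step a gas-phase barrier of 42.5 kcal/mol.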